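`C[S@:5](=[O:1])[C@:7]1(c2cccnc2)CCC[CH2:4]1`

Sulfur S5 in the reactant carries a methyl group, the oxygen O1 and the ring carbon C7. C7 belongs to a five-membered carbon ring, also bears a pyridine ring, and has no hydrogen of its own. Its ring neighbour C4 carries H4. The step as drawn is `C[S@:5](=[O:1])[C@:7]1(c2cccnc2)CCC[CH2:4]1>>C[S:5][OH:1].c1cncc([C:7]2=[CH:4]CCC2)c1`. The step drawn here, read from left to right, is a sulfoxide syn elimination. Comparing the two sides, H4-O1 forms, H4-C4 and C7-S5 break, S5-O1 drops to a single bond, and C4-C7 rises to a double bond. The hydrogen that moves starts on C4 and ends on O1. The methyl group stays on S5, and the pyridine ring stays on C7. One product is a small sulfur compound with the methyl group and O1 on S5; the other is the five-membered ring, now with a double bond and still bearing the pyridine ring.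

A barrier for this change belongs to a level of theory. The saddle point and the minima on both sides were optimised at B3LYP-D3(BJ)/def2-SVP, and each further level is a single point on those geometries. The setting, unless another is named: electronic energy, B3LYP-D3(BJ)/def2-SVP, the gas phase, with a barrier measured from the reactant at its lowest located minimum. What is the shift at each of the other levels, and in which direction? What is the barrier itself at each level?

Two of the other levels keep the basis set of the optimisation and differ from it in the functional. With B3LYP-D3(BJ)/def2-SVP as the reference, B3LYP/def2-SVP//B3LYP-D3(BJ)/def2-SVP gives a barrier, counted from the reactant at its lowest located minimum, that is 1.7 kcal/mol lower, in electronic energy in the gas phase. With B3LYP-D3(BJ)/def2-SVP as the reference, ωB97X-D/def2-SVP//B3LYP-D3(BJ)/def2-SVP gives a barrier, counted from the reactant at its lowest located minimum, that is 6.9 kcal/mol higher, in electronic energy in the gas phase. The remaining level keeps the functional of the optimisation and has another basis set. With B3LYP-D3(BJ)/def2-SVP as the reference, B3LYP-D3(BJ)/def2-TZVP//B3LYP-D3(BJ)/def2-SVP gives a barrier, counted from the reactant at its lowest located minimum, that is 5.9 kcal/mol higher, in electronic energy in the gas phase.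

Now the barriers themselves, taken in the same order. The reference for the saddle point is a barrier of 21.3 kcal/mol in electronic energy above the reactant at its lowest located minimum at B3LYP-D3(BJ)/def2-SVP in the gas phase. The first of the other levels brings a barrier of 19.6 kcal/mol in electronic energy above the reactant at its lowest located minimum at B3LYP/def2-SVP//B3LYP-D3(BJ)/def2-SVP in the gas phase. Next comes a barrier of 28.2 kcal/mol in electronic energy above the reactant at its lowest located minimum at ωB97X-D/def2-SVP//B3LYP-D3(BJ)/def2-SVP in the gas phase. The last of the series is a barrier of 27.2 kcal/mol in electronic energy above the reactant at its lowest located minimum at B3LYP-D3(BJ)/def2-TZVP//B3LYP-D3(BJ)/def2-SVP in the gas phase.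

What remains is the overall change from the reactant to the two products, again level by level. The reference here is a reaction energy of 9.5 kcal/mol in electronic energy between the separate, relaxed molecules of the two sides at B3LYP-D3(BJ)/def2-SVP in the gas phase. The first of the other levels brings a reaction energy of -2.2 kcal/mol in electronic energy between the separate, relaxed molecules of the two sides at B3LYP/def2-SVP//B3LYP-D3(BJ)/def2-SVP in the gas phase. Next comes a reaction energy of 9.2 kcal/mol in electronic energy between the separate, relaxed molecules of the two sides at ωB97X-D/def2-SVP//B3LYP-D3(BJ)/def2-SVP in the gas phase. The series closes with a reaction energy of 14.0 kcal/mol in electronic energy between the separate, relaxed molecules of the two sides at B3LYP-D3(BJ)/def2-TZVP//B3LYP-D3(BJ)/def2-SVP in the gas phase. Outside that comparison, ωB97M-V/def2-TZVP, which benchmarks usually find more accurate, gives this step a barrier of 36.1 kcal/mol and a reaction energy of +15.5 kcal/mol on the same geometries.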